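What has to be known at the outset is where the frontier orbitals of the two molecules lie, and that needs names: partner A is `[CH2:7]=[N+:8]([O-:3])CC`, which bears O3, C7 and N8, and partner B is `C/[N:5]=[CH:4]/CC(F)F`, which bears C4 and N5. For partner A the calculation places the HOMO of partner A at -6.1 eV at B3LYP-D3(BJ)/def2-SVP and the LUMO of partner A at -0.7 eV at B3LYP-D3(BJ)/def2-SVP. Partner B has the HOMO of partner B at -7.1 eV at B3LYP-D3(BJ)/def2-SVP and the LUMO of partner B at -0.4 eV at B3LYP-D3(BJ)/def2-SVP. Which filled orbital faces which empty one across the narrower gap? The gap from the HOMO of partner B to the LUMO of partner A at B3LYP-D3(BJ)/def2-SVP, 6.4 eV, is larger than the gap from the HOMO of partner A to the LUMO of partner B at B3LYP-D3(BJ)/def2-SVP, 5.7 eV.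

Orbital energies name no bonds. The step as drawn does: `CC[N+:8](=[CH2:7])[O-:3].C/[N:5]=[CH:4]/CC(F)F>>CC[N:8]1[CH2:7][C@@H:4](CC(F)F)[N:5](C)[O:3]1`. The step drawn here, read from left to right, is a 1,3-dipolar cycloaddition of a nitrone to an imine. This way round is computed here as a rival to the other one; whether partners of these two kinds take it in an experiment is not said here.

Two bonds form, C7-C4 and O3-N5, and they close a ring of five atoms: O3, N5, C4, C7 and N8. C7-N8 drops to a single bond, and C4-N5 drops to a single bond. C7 is a bare methylene end. N8 carries an ethyl group and a formal positive charge, and O3 carries a formal negative charge. N5 carries a methyl group, while C4 carries a hydrogen and a difluoroethyl group.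

Charges are IAO charges and bond orders are Wiberg bond orders in the IAO basis, at B3LYP-D3(BJ)/def2-SVP. What stays open? Does the path pass through an intermediate, which new bond has come further at the saddle point, and how high is that point?

The path has a single stage, and its saddle point carries a single imaginary frequency of 431i cm-1. What does that structure look like? It has lengths of 1.88 Å for C7-C4 and 2.19 Å for O3-N5 at the transition state. For scale, the product end of the path has C7-C4 at 1.55 Å at the product end of the path and O3-N5 at 1.47 Å.

Lengths alone leave the question of progress open, and bond orders speak to it. The bond order of C7-C4 at the transition state, 0.57, is larger than that of O3-N5, 0.33, and C7-C4 is further along than O3-N5 at the transition state. C7-C4 stands at 60% of its change in bond order at the transition state, and O3-N5 stands at 37% of its change in bond order. And what of the bonds already present between the reacting atoms? The optimised structure has C7-N8 with a bond order of 1.24, C4-N5 with a bond order of 1.41 and N8-O3 with a bond order of 1.31.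

Where does this structure stand between the two ends? On average the two forming bonds stand at 48% of their change in bond order, and the saddle point is central.

Which partner gives electrons on the way there? Partner A has given up 0.12 e of charge at the transition state, and partner B has taken up 0.12 e of charge at the transition state.

Only now comes the height. What follows is electronic energy at ωB97M-V/def2-TZVP on geometries from B3LYP-D3(BJ)/def2-SVP in the gas phase wherever nothing else is named, with each barrier counted from the separated molecules. This step's numbers are for its endo transition state. The calculation gives a barrier of 26.6 kcal/mol in electronic energy above the separated molecules at ωB97M-V/def2-TZVP//B3LYP-D3(BJ)/def2-SVP in the gas phase. Where does the step end? The two sides stand apart by a reaction energy of -0.3 kcal/mol in electronic energy between the separate, relaxed molecules of the two sides at ωB97M-V/def2-TZVP//B3LYP-D3(BJ)/def2-SVP in the gas phase.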